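Student: How high is the barrier for turning `C[C:7]1([CH:2](N)[CH:4]=[O:9])[CH2:8]O1` into `CC1=C(N)COCO1` in a single step, and what does the transition state look like?

A good way into this is to start from what a forecaster could see and what it could not. It saw the two drawn structures, the list of bonds that change, the method and the medium. It saw no energy, no length and no bond order from the calculation.

The structures alone say this. In the reactant a three-membered ring holds C7, C8 and an oxygen atom. C7 also carries a methyl group and C2. C2 bears the amino group, H2 and the aldehyde carbon C4. In the product the former H2 is bonded to C4, C8 is bonded to O9, the C4-O9 double bond has become a single bond, and C7 and C2 share a double bond inside a six-membered ring with two oxygen atoms. To get there, C2-H2 breaks and C4-H2 forms. C8-C7 breaks and C8-O9 forms. With labels the whole change reads `C[C:7]1([CH:2](N)[CH:4]=[O:9])O[CH2:8]1>>C[C:7]1=[C:2](N)[CH2:4][O:9][CH2:8]O1`.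

From this the forecaster reasoned that moving a hydrogen between two neighbouring carbons in a neutral closed-shell molecule should be costly in itself. It thought that the amino group would stabilise the forming double bond, and that this would take something off the cost. Four bonds changing in one step, a hydrogen shift among them, should still give a high barrier in the forecaster's view. For the geometry it reasoned that a hydrogen in flight would lie roughly midway between its two carbons. The breaking carbon-carbon bond should be clearly stretched while the oxygen arrives, it thought. The forecaster assumed that all bonds would be made and broken to like extents, and it therefore expected a central transition state.

Now to the calculation, starting with the geometry of the saddle point, where the reacting atoms form a ring of six atoms. The travelling hydrogen is found with C4-H2 measuring 1.14 Å at the transition state, set against C4-H2 measuring 1.10 Å at the product end of the path. For this length, the blind forecast of 1.35 Å for C4-H2 at the transition state is 0.21 Å longer than the calculated value. The bond it leaves is next, and the optimised structure has C2-H2 measuring 2.05 Å.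

Turn then to the small ring. The reactant has C8-C7 measuring 1.47 Å at the reactant end of the path, and the saddle point shows C8-C7 measuring 1.87 Å at the transition state. The forecast of 2.10 Å for C8-C7 is 0.23 Å longer than the calculated value. The closing contact to oxygen appears as C8-O9 measuring 2.40 Å.

The energy comes next, and one convention is needed for it: what follows is electronic energy at B3LYP-D3(BJ)/def2-SVP in the gas phase wherever nothing else is named, with each barrier counted from the minimum at the reactant end of the path. The climb out of the reactant comes out as a barrier in electronic energy above the minimum at the reactant end of the path at B3LYP-D3(BJ)/def2-SVP in the gas phase that comes to 64.5 kcal/mol. On the height of this climb, the blind forecast of 49.0 kcal/mol for the barrier in electronic energy above the minimum at the reactant end of the path at B3LYP-D3(BJ)/def2-SVP in the gas phase lies 15.5 kcal/mol under the calculated value.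

How far have the bonds come at that point? A word on terms: by bond order is meant the Wiberg bond order in the IAO basis, by charge the IAO charge. For the hydrogen, C2-H2 has covered 96% of the way to its product bond order at the transition state, and C4-H2 has covered 90% of the way to its product bond order. For the ring atoms, C8-C7 has covered 53% of the way to its product bond order, while C8-O9 has covered 24% of the way to its product bond order. The bonds are thus made and broken less evenly than the forecaster assumed. Over all of them, the four forming and breaking bonds have made 66% of their change in bond order on average. As for the course of the reaction, the path runs in two stages through a single transition state, with no minimum between them. That leaves the place of the saddle point along the path: the blind forecast that the transition state would be central does not hold: this is a late transition state.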